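`C[B:2](C)[O:5][C:6](c1ccccc1F)=[CH2:3].[CH2:7]=[O:4]`

C3-C7 has to form, B2-O4 has to form and O5-B2 has to break in `C[B:2](C)[O:5][C:6](c1ccccc1F)=[CH2:3].[CH2:7]=[O:4]>>C[B:2](C)[O:4][CH2:7][CH2:3][C:6](c1ccccc1F)=[O:5]`. The step drawn here, read from left to right, is an aldol addition of a boron enolate to an aldehyde over a ring of six in which boron passes from the enolate's oxygen to the aldehyde's. On the left stand two molecules. In the boron enolate, a carbon-carbon double bond joins C3 and C6. C3 is a methylene end with two hydrogens, and C6 carries O5 and an aryl ring. That ring is a benzene ring with a fluorine on the carbon next to the one bonded to C6. O5 is bonded to B2, and B2 also carries two methyl groups. The aldehyde is formaldehyde: C7 carries two hydrogens and is double-bonded to O4. On the right stands one molecule, an open chain with boron at one end and the aryl ring at the other. Read from boron, B2 with its two methyl groups is bonded to O4, O4 to C7, C7 to C3, and C3 to C6. C6 is a ketone carbon, bonded to the aryl ring and double-bonded to O5. The new carbon-carbon bond joins the methylene end of the enolate to the carbon of the aldehyde. C6-O5 rises to a double bond, C3-C6 drops to a single bond, and O4-C7 drops to a single bond. Every species is drawn without a formal charge. Only the level of the energy changes: the geometries are those of B3LYP-D3(BJ)/def2-SVP; by reaction energy is meant the difference between the separate, relaxed molecules of the two sides; the comparison is of electronic energies in the gas phase. From M06-2X/def2-TZVP to ωB97M-V/def2-TZVP this step's reaction energy goes from -34.9 kcal/mol to -35.1 kcal/mol: the reaction energy shifts by -0.2 kcal/mol. Over 54 counted steps of this class, the shift has its median at -0.7 kcal/mol; -1.0 kcal/mol to -0.2 kcal/mol holds eight of ten; this step is among those counted and lies at the upper end of that span. For a further step of this class, the estimate of the reaction energy at ωB97M-V/def2-TZVP is the value at M06-2X/def2-TZVP less 0.7 kcal/mol, give or take 0.5 kcal/mol, as far as that span reaches from the median; it is the shift's spread that the margin measures: how near either level comes to the true value is another matter. On this step: -34.9 kcal/mol less 0.7 kcal/mol gives -35.6 kcal/mol; the calculation at ωB97M-V/def2-TZVP has -35.1 kcal/mol; the difference, 0.5 kcal/mol, is inside the margin.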